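In the diene `C[C:4](=[CH2:7])/[CH:3]=[CH:1]/Cl`, a chlorine atom sits on the terminal carbon C1 and a methyl group on the inner carbon C4, whose other neighbour is the methylene end C7. In the alkene partner `O=C[CH:6]=[CH2:8]`, the aldehyde group is attached to C6, and C8 is an unsubstituted methylene end. The product `C[C:4]1=[CH:3][C@H:1](Cl)[CH2:8][C@@H:6](C=O)[CH2:7]1` shows how the two molecules are joined. C7-C6 forms and C1-C8 forms, so the chlorine-bearing carbon is linked to the methylene end of the alkene, and the carbon with the aldehyde group is linked to the methylene end of the diene. Among the bonds already present, C7-C4 drops to a single bond, C3-C1 drops to a single bond and C6-C8 drops to a single bond, while C4-C3 rises to a double bond. At the saddle point the reacting atoms form a ring of six atoms, the diene is s-cis, and the approach is exo. The saddle point and the minima on both sides were optimised at B3LYP-D3(BJ)/def2-SVP in the gas phase; every other level enters as a single point on these structures. How high is the barrier at each level? How far does the number at each other level lie from that of the geometry's own level? A convention is needed before any energy is quoted: unless something else is named, an energy here is an electronic energy at B3LYP-D3(BJ)/def2-SVP in the gas phase, and a barrier is counted from the separated molecules. For this cycloaddition, the barrier in electronic energy above the separated molecules in the gas phase, always with the saddle point and the minima on both sides as optimised at B3LYP-D3(BJ)/def2-SVP, comes to 11.7 kcal/mol at B3LYP-D3(BJ)/def2-SVP, 16.3 kcal/mol at M06-2X/6-311+G(d,p), 13.0 kcal/mol at PBE0-D3(BJ)/def2-TZVP and 18.3 kcal/mol at ωB97X-D/6-311+G(d,p). The energy of the product side is a separate matter. For it the geometry's own level yields a -47.8 kcal/mol reaction energy in electronic energy between the separate, relaxed molecules of the two sides at B3LYP-D3(BJ)/def2-SVP in the gas phase. The single points provide a -49.0 kcal/mol reaction energy in electronic energy between the separate, relaxed molecules of the two sides at M06-2X/6-311+G(d,p)//B3LYP-D3(BJ)/def2-SVP in the gas phase, then a -50.8 kcal/mol reaction energy in electronic energy between the separate, relaxed molecules of the two sides at PBE0-D3(BJ)/def2-TZVP//B3LYP-D3(BJ)/def2-SVP in the gas phase. The remaining level returns a -49.8 kcal/mol reaction energy in electronic energy between the separate, relaxed molecules of the two sides at ωB97X-D/6-311+G(d,p)//B3LYP-D3(BJ)/def2-SVP in the gas phase. The shifts of the barrier against the geometry's own level come in the same order of levels. In electronic energy in the gas phase, the change from B3LYP-D3(BJ)/def2-SVP to M06-2X/6-311+G(d,p)//B3LYP-D3(BJ)/def2-SVP raises the barrier, counted from the separated molecules, by 4.5 kcal/mol. In electronic energy in the gas phase, the change from B3LYP-D3(BJ)/def2-SVP to PBE0-D3(BJ)/def2-TZVP//B3LYP-D3(BJ)/def2-SVP raises the barrier, counted from the separated molecules, by 1.3 kcal/mol. In electronic energy in the gas phase, the change from B3LYP-D3(BJ)/def2-SVP to ωB97X-D/6-311+G(d,p)//B3LYP-D3(BJ)/def2-SVP raises the barrier, counted from the separated molecules, by 6.6 kcal/mol.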